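In `C[O:8][CH2:1]C.C=[C:9]=[CH:2]N>>C=[C:9]([CH:2](N)[O:8]C)[CH2:1]C`, C1-C9 and O8-C2 have to be made and C1-O8 has to be broken. The steps of one class all share one pattern of changing bonds between the same elements; in this step a carbon-carbon bond forms, a carbon-oxygen bond forms, a carbon-oxygen bond breaks and a carbon-carbon double bond becomes a single bond; the members are steps that start from two molecules, taken from a public data set and computed anew. In the steps of one class the same bonds change and the same ones share an atom; the members have at most 10 non-hydrogen atoms. One partner, `C[CH2:1][O:8]C`, is ethyl methyl ether: O8 carries a methyl group and the methylene carbon C1, which bears two hydrogens and a methyl group of its own. The other partner, `C=[C:9]=[CH:2]N`, is an aminoallene with three carbons in a row: C2 at one end bears an amino group and one hydrogen, while C9 in the centre bears no hydrogen and is doubly bonded to C2 and to a terminal methylene carbon. Breaking C1-O8 divides the ether into an ethyl group, ending at C1, and a methoxy group, ending at O8. C1-C9 forms at the central carbon of the allene, O8-C2 forms at its amino-bearing end, and C2-C9, the double bond between these two atoms, drops to a single bond. At the saddle point C1, O8, C2 and C9 form a ring of four atoms. In the product, `C=[C:9]([CH2:1]C)[CH:2](N)[O:8]C`, C9 bears the new ethyl group and C2 bears the new methoxy group beside its amino group and hydrogen; the one carbon C2 now bears both oxygen and nitrogen. Measured from the separated molecules, the two barriers share one level, B3LYP-D3(BJ)/def2-SVP, which also gave geometries and harmonic frequencies; each gas counts as ideal, 1 atm, 298.15 K; in this class two molecules meet at the saddle point. A Gibbs free energy of activation adds to the electronic barrier the changes in zero-point energy, thermal enthalpy and, times minus the temperature, entropy. For this step the calculation gives 71.3 kcal/mol in electronic energy and 82.0 kcal/mol in free energy: its correction is +10.7 kcal/mol. By itself the entropy term is +12.1 kcal/mol: two molecules that moved freely are one unit at the saddle point, and that motion is now vibration. Counted over 170 of the class's steps, the correction has a median of +12.6 kcal/mol; the middle four fifths reach from +9.8 kcal/mol to +14.2 kcal/mol; the step told here lies inside that range. A margin of 2.8 kcal/mol around the electronic barrier plus 12.6 kcal/mol took in at least four in five of these steps: keep it for a further step. 71.3 kcal/mol plus 12.6 kcal/mol makes 83.9 kcal/mol; computed: 82.0 kcal/mol; the gap, 1.9 kcal/mol, lies inside the margin. On the same geometries the more reliable ωB97M-V/def2-TZVP gives this step an electronic barrier of 78.7 kcal/mol.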